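`c1cc[n:9]cc1.Clc1ccc([C:2](=[O:5])[O:4][OH:7])cc1`

Let us read the board before we touch any energy. N9 stands in the six-membered ring of `c1ccncc1`, between two ring carbons, and that ring carries no substituent. In `Clc1ccc([C:2](=[O:5])[O:4][OH:7])cc1`, O7 carries H7 and is bonded to O4; O4 is bonded to C2, and C2 also holds O5 by a double bond and carries a benzene ring with a chlorine opposite it. The whole step, as drawn, reads `c1cc[n:9]cc1.Clc1ccc([C:2](=[O:5])[O:4][OH:7])cc1>>c1cc[n+:9]([O-:7])cc1.Clc1ccc([C:2]([OH:5])=[O:4])cc1`.

Two bonds form, N9-O7 and H7-O5, and two break, O7-H7 and O7-O4. On the acid's carbon, C2-O5 drops to a single bond and O4-C2 rises to a double bond. The step drawn here, read from left to right, is an oxidation of a pyridine at nitrogen to its N-oxide by a peracid.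

We have the saddle point and the minima on both sides from optimisations at B3LYP-D3(BJ)/def2-SVP, and every other level on our board is a single point on those geometries. So two questions stand open. How high is this saddle point? And how far does that number differ from one level to another?

Before we write any number, the convention: energies are given in electronic energy at B3LYP-D3(BJ)/def2-SVP in the gas phase, unless something else is named, and a barrier is counted from the separated molecules. For the geometry's own level we write down a barrier of 10.1 kcal/mol in electronic energy above the separated molecules at B3LYP-D3(BJ)/def2-SVP in the gas phase. The first single point on those structures brings a barrier of 12.1 kcal/mol in electronic energy above the separated molecules at B3LYP/6-31G(d)//B3LYP-D3(BJ)/def2-SVP in the gas phase. The next entry on the board is a barrier of 12.8 kcal/mol in electronic energy above the separated molecules at B3LYP/def2-SVP//B3LYP-D3(BJ)/def2-SVP in the gas phase. Beside it we place a barrier of 11.6 kcal/mol in electronic energy above the separated molecules at B3LYP-D3(BJ)/def2-TZVP//B3LYP-D3(BJ)/def2-SVP in the gas phase. Another functional name enters with a barrier of 13.4 kcal/mol in electronic energy above the separated molecules at PBE0-D3(BJ)/def2-SVP//B3LYP-D3(BJ)/def2-SVP in the gas phase. The closing entry of this column carries a barrier of 17.9 kcal/mol in electronic energy above the separated molecules at ωB97X-D/def2-SVP//B3LYP-D3(BJ)/def2-SVP in the gas phase.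

Now the two ends of the equation. What separates the relaxed molecules on the left from those on the right? For the geometry's own level the calculation has a -26.9 kcal/mol reaction energy in electronic energy between the separate, relaxed molecules of the two sides at B3LYP-D3(BJ)/def2-SVP in the gas phase. Down the list, in the same sequence, we write a -23.6 kcal/mol reaction energy in electronic energy between the separate, relaxed molecules of the two sides at B3LYP/6-31G(d)//B3LYP-D3(BJ)/def2-SVP in the gas phase, and then a -26.7 kcal/mol reaction energy in electronic energy between the separate, relaxed molecules of the two sides at B3LYP/def2-SVP//B3LYP-D3(BJ)/def2-SVP in the gas phase. Next stand a -26.0 kcal/mol reaction energy in electronic energy between the separate, relaxed molecules of the two sides at B3LYP-D3(BJ)/def2-TZVP//B3LYP-D3(BJ)/def2-SVP in the gas phase and then a -28.9 kcal/mol reaction energy in electronic energy between the separate, relaxed molecules of the two sides at PBE0-D3(BJ)/def2-SVP//B3LYP-D3(BJ)/def2-SVP in the gas phase. This column closes with a -27.3 kcal/mol reaction energy in electronic energy between the separate, relaxed molecules of the two sides at ωB97X-D/def2-SVP//B3LYP-D3(BJ)/def2-SVP in the gas phase.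

Back to the saddle point, then, and to our second question. We hold each barrier against the geometry's own level, name by name, in the order of the first column. On the first line, in electronic energy in the gas phase, the change from B3LYP-D3(BJ)/def2-SVP to B3LYP/6-31G(d)//B3LYP-D3(BJ)/def2-SVP raises the barrier, counted from the separated molecules, by 2.0 kcal/mol. On the second, in electronic energy in the gas phase, the change from B3LYP-D3(BJ)/def2-SVP to B3LYP/def2-SVP//B3LYP-D3(BJ)/def2-SVP raises the barrier, counted from the separated molecules, by 2.7 kcal/mol. On the third, in electronic energy in the gas phase, the change from B3LYP-D3(BJ)/def2-SVP to B3LYP-D3(BJ)/def2-TZVP//B3LYP-D3(BJ)/def2-SVP raises the barrier, counted from the separated molecules, by 1.5 kcal/mol. For the fourth entry, in electronic energy in the gas phase, the change from B3LYP-D3(BJ)/def2-SVP to PBE0-D3(BJ)/def2-SVP//B3LYP-D3(BJ)/def2-SVP raises the barrier, counted from the separated molecules, by 3.3 kcal/mol. And on the closing line, in electronic energy in the gas phase, the change from B3LYP-D3(BJ)/def2-SVP to ωB97X-D/def2-SVP//B3LYP-D3(BJ)/def2-SVP raises the barrier, counted from the separated molecules, by 7.8 kcal/mol.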